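As drawn, `CNC(=O)[C@@H:6]([CH:3]=[CH2:8])[O:9][C:7](C)=[CH2:5]` is an allyl vinyl ether in which the reacting atoms carry two substituents. C6, the carbon bonded to O9, bears an N-methyl amide group and the vinyl unit made of C3 and C8. C7, on the other side of O9, bears a methyl group and the terminal methylene C5. In going to `CNC(=O)/[CH:6]=[CH:3]\[CH2:8][CH2:5][C:7](C)=[O:9]`, C5-C8 forms and O9-C6 breaks. C7-O9 rises to a double bond and C6-C3 rises to a double bond, while C5-C7 drops to a single bond and C3-C8 drops to a single bond. At the saddle point the reacting atoms form a ring of six atoms, in a boat shape, with the amide carbonyl group s-cis to the forming C6-C3 double bond.

The forecaster reasoned that a boat should cost several units of energy against a chair. It thought that the methyl group on C7 would ease the loss of the bond at O9, and that the amide on C6 would be mildly unfavourable at the saddle point. For the reaction energy, the forecaster argued that trading the ether linkage and an alkene for a carbon-carbon single bond and a ketone carbonyl should release energy, and that conjugation of the new alkene with the amide should add to it. The forecaster expected the Z alkene to take a little of this back.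

A convention comes in front of the energies: barriers are counted from the reactant at its lowest located minimum; unless something else is named they are given in electronic energy, in the gas phase, at ωB97M-V/def2-TZVP//B3LYP-D3(BJ)/def2-SVP. For this saddle point the calculation finds a 36.4 kcal/mol barrier in electronic energy above the reactant at its lowest located minimum at ωB97M-V/def2-TZVP//B3LYP-D3(BJ)/def2-SVP in the gas phase. The blind forecast of 32.0 kcal/mol for the barrier in electronic energy above the reactant at its lowest located minimum at ωB97M-V/def2-TZVP//B3LYP-D3(BJ)/def2-SVP in the gas phase came out 4.4 kcal/mol too low.

The same saddle point can be quoted in other kinds of energy. With vibrations included, going from electronic energy to electronic energy with zero-point energy at B3LYP-D3(BJ)/def2-SVP in the gas phase lowers the barrier, counted from the reactant at its lowest located minimum, by 1.4 kcal/mol. The enthalpy of activation is the difference in heat content between saddle point and reactant, that is, the electronic energy with zero-point and thermal terms. For this quantity, going from electronic energy to enthalpy at B3LYP-D3(BJ)/def2-SVP in the gas phase lowers the barrier, counted from the reactant at its lowest located minimum, by 1.7 kcal/mol. The next kind of energy yields a 35.7 kcal/mol barrier in free energy (harmonic, 1 M) above the reactant at its lowest located minimum at ωB97M-V/def2-TZVP//B3LYP-D3(BJ)/def2-SVP in the gas phase. With the alternative treatment of soft vibrations one obtains a 35.5 kcal/mol barrier in free energy (low modes after Grimme, 1 M) above the reactant at its lowest located minimum at ωB97M-V/def2-TZVP//B3LYP-D3(BJ)/def2-SVP in the gas phase.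

The starting point of the count is a separate choice. Following the path back from the saddle point leads to a minimum of its own, and from there the climb is a 31.8 kcal/mol barrier in electronic energy above the minimum at the reactant end of the path at ωB97M-V/def2-TZVP//B3LYP-D3(BJ)/def2-SVP in the gas phase.

Across the whole step: the blind forecast of -17.0 kcal/mol for the reaction energy in electronic energy between the separate, relaxed molecules of the two sides at ωB97M-V/def2-TZVP//B3LYP-D3(BJ)/def2-SVP in the gas phase came out 3.8 kcal/mol too high.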